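Start from the drawing: `CC(C)/[CH:1]=[S+:7]/[O-:6].C/[CH:3]=[CH:2]\C=O>>CC(C)[C@H:1]1[S:7][O:6][C@@H:3](C)[C@H:2]1C=O`. C1 carries the isopropyl group and one hydrogen, and it is double-bonded to S7, which bears the positive charge and holds O6 with the negative charge. On the other molecule, C3 carries the methyl group and one hydrogen, C2 carries the formyl group and one hydrogen, and the two share the double bond. The step drawn here, read from left to right, is a 1,3-dipolar cycloaddition of a sulfine (a thiocarbonyl oxide) to an alkene.

Reading across the arrow: C1-C2 forms and O6-C3 forms. C1-S7 drops to a single bond, and C2-C3 drops to a single bond. The product is a ring of five atoms, running C1, S7, O6, C3, C2.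

At the saddle point the reacting atoms form a ring of five atoms, with the shape endo and the formyl group s-trans to the reacting C2-C3 double bond. That saddle point and the minima on both sides were optimised at B3LYP-D3(BJ)/def2-SVP in the gas phase. Every other level here is a single point on those geometries. Open for now: how high is the barrier at each level, and how far does each number lie from the one at the geometry's own level?

One note to self: what follows is electronic energy at B3LYP-D3(BJ)/def2-SVP in the gas phase wherever nothing else is named, with each barrier counted from the separated molecules. To begin, the calculation gives a barrier in electronic energy above the separated molecules at B3LYP-D3(BJ)/def2-SVP in the gas phase that comes to 3.2 kcal/mol. With the same functional and the other basis set, on those geometries, the step has a barrier in electronic energy above the separated molecules at B3LYP-D3(BJ)/def2-TZVP//B3LYP-D3(BJ)/def2-SVP in the gas phase that comes to 12.0 kcal/mol. A change of functional on that basis set brings a barrier in electronic energy above the separated molecules at M06-2X/def2-TZVP//B3LYP-D3(BJ)/def2-SVP in the gas phase that comes to 13.0 kcal/mol. The remaining single point goes back to the basis set of the geometry with a third functional, and there the step shows a barrier in electronic energy above the separated molecules at ωB97X-D/def2-SVP//B3LYP-D3(BJ)/def2-SVP in the gas phase that comes to 8.6 kcal/mol.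

What about the two ends of the step, at the same levels? The geometry's own level has a reaction energy of -41.6 kcal/mol in electronic energy between the separate, relaxed molecules of the two sides at B3LYP-D3(BJ)/def2-SVP in the gas phase. The other basis set with the same functional brings a reaction energy of -24.4 kcal/mol in electronic energy between the separate, relaxed molecules of the two sides at B3LYP-D3(BJ)/def2-TZVP//B3LYP-D3(BJ)/def2-SVP in the gas phase. The second functional on that basis set has a reaction energy of -36.4 kcal/mol in electronic energy between the separate, relaxed molecules of the two sides at M06-2X/def2-TZVP//B3LYP-D3(BJ)/def2-SVP in the gas phase. The third functional ends the list with a reaction energy of -47.6 kcal/mol in electronic energy between the separate, relaxed molecules of the two sides at ωB97X-D/def2-SVP//B3LYP-D3(BJ)/def2-SVP in the gas phase.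

Back to the barrier: how far does each single point lie from the geometry's own level? Same order as before. For the other basis set, set against B3LYP-D3(BJ)/def2-SVP, B3LYP-D3(BJ)/def2-TZVP//B3LYP-D3(BJ)/def2-SVP raises the barrier, counted from the separated molecules, by 8.8 kcal/mol, both in electronic energy in the gas phase. With the second functional, set against B3LYP-D3(BJ)/def2-SVP, M06-2X/def2-TZVP//B3LYP-D3(BJ)/def2-SVP raises the barrier, counted from the separated molecules, by 9.8 kcal/mol, both in electronic energy in the gas phase. And with the third, set against B3LYP-D3(BJ)/def2-SVP, ωB97X-D/def2-SVP//B3LYP-D3(BJ)/def2-SVP raises the barrier, counted from the separated molecules, by 5.4 kcal/mol, both in electronic energy in the gas phase.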